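`C[Si](C)(C)O[C@@H:5]([CH2:7][CH:4]=[CH2:2])[CH:6]=[CH2:8]>>C[Si](C)(C)O/[CH:5]=[CH:6]/[CH2:8][CH2:2][CH:4]=[CH2:7]`

`CC(C)[C@@H:5]([CH2:7][CH:4]=[CH2:2])[CH:6]=[CH2:8]>>CC(C)/[CH:5]=[CH:6]/[CH2:8][CH2:2][CH:4]=[CH2:7]`

The two reactions shown share their class: either one, taken from left to right as drawn, is a Cope rearrangement.

The single change between the two structures is the group on C5: the trimethylsiloxy member carries a trimethylsiloxy group there, bonded through its oxygen, and the isopropyl member carries an isopropyl group, bonded through its methine carbon. On the left-hand side of each reaction stands an open chain of six carbons in the sequence C2, C4, C7, C5, C6, C8, with a double bond at either end, C2-C4 and C6-C8. On the right-hand side stands another open chain of the same six carbons, now in the sequence C7, C4, C2, C8, C6, C5. The same bonds change in both members. The right-hand side has a new bond, C2-C8, which joins two methylene carbons, and C7-C5 is gone. C4-C7 rises to a double bond, and so does C5-C6. C2-C4 drops to a single bond, and so does C6-C8. The group sits on an atom whose bonds change on each side: on the left-hand side, C5 is one end of the bond that breaks; on the right-hand side, C5 is one end of the double bond to C6.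

A difference of 1.0 kcal/mol or less is too close to call; above that, the lower reaction energy is the more negative or less positive one; the reaction energies compared are electronic ones, for the gas phase; reactants and products keep the structures optimised at B3LYP-D3(BJ)/def2-SVP, at whichever level their energy is computed; right-hand side less left-hand side, taken between the reactant and the product, each at its lowest located minimum: that is either member's reaction energy.

For the reaction energy at B3LYP/def2-SVP the calculation returns -3.9 kcal/mol for the trimethylsiloxy member and -5.4 kcal/mol for the isopropyl member; the two differ by 1.5 kcal/mol, with the isopropyl member the lower.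

The reaction energies at B3LYP-D3(BJ)/def2-SVP are -2.6 kcal/mol (the trimethylsiloxy member) and -2.7 kcal/mol (the isopropyl member), 0.1 kcal/mol from each other: no lower member is named.

The difference, the isopropyl member's reaction energy less the trimethylsiloxy member's, is itself a reaction energy: that of a formal exchange, the isopropyl member's reaction run forwards and the trimethylsiloxy member's run backwards.

The step from B3LYP/def2-SVP to B3LYP-D3(BJ)/def2-SVP changes the reaction energy of the trimethylsiloxy member by +1.3 kcal/mol and that of the isopropyl member by +2.7 kcal/mol; the difference was -1.5 kcal/mol and becomes -0.1 kcal/mol: a change of 1.4 kcal/mol.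

For 249 pairs from 192 reactions of the class, the median sizes are 1.2 kcal/mol for the shift of a reaction energy and 0.9 kcal/mol for the change of a difference; in eight pairs out of ten the change stays at 1.7 kcal/mol or less; for the 201 pairs that can be ranked at B3LYP/def2-SVP, the ranking at B3LYP-D3(BJ)/def2-SVP is the same in 160, reversed in 2 and too close to call in 39; this pair is part of that count.

For one more pair from the class, estimate the difference at B3LYP-D3(BJ)/def2-SVP by the one at B3LYP/def2-SVP; eight times out of ten the two lie within 1.7 kcal/mol; the ranking is kept in 160 of 201 ranked pairs; the 0.9 kcal/mol of a difference compares with 1.2 kcal/mol for a reaction energy on its own: larger, though not double; the counts compare one setting with the other and give no verdict on either level.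

The rule, applied to this pair, misses by 1.4 kcal/mol, within the 1.7 kcal/mol allowed; and a ranking is possible at B3LYP/def2-SVP (the isopropyl member lower) but not at B3LYP-D3(BJ)/def2-SVP.

How often such an estimate holds was counted on some computed cases of the class; for further cases it may hold less often.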